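`N[CH:4]=[O:1].C=[CH:6][O:7]N`

O7-C4 and C6-O1 have to form and C6-O7 has to break in the reaction `N[CH:4]=[O:1].C=[CH:6][O:7]N>>C=[CH:6][O:1][C@H:4](N)[O:7]N`. Two carbon-oxygen bonds form, a carbon-oxygen bond breaks and a carbon-oxygen double bond becomes a single bond: this pattern the step shares with the other members of its class, steps that start from two molecules, all from a public data set, all recomputed alike. The sorting looks at the changing bonds and at which of them share an atom, at nothing beyond in the molecules; the members hold up to 10 non-hydrogen atoms. One bottle holds formamide, in which C4 carries a hydrogen and an amino group and is double-bonded to O1. The other holds vinyloxyamine, a small molecule in which C6 carries one hydrogen, is double-bonded to a methylene end and is single-bonded to O7, and O7 in turn carries an amino nitrogen. Now the changes, one by one. C6-O7 breaks, which takes the vinyl group off the oxygen of the second molecule. C6-O1 forms, which gives that vinyl group a new home on the formamide oxygen. O7-C4 forms, which brings O7 and its amino nitrogen onto the formamide carbon. C4-O1 drops to a single bond. At the saddle point C4, O1, C6 and O7 form a ring of four atoms. The two molecules add into one product, with nothing split off as a by-product. Its C4 is a new stereocentre bearing a hydrogen, the amino group, O1 and O7, and O1 now bears the vinyl group. Geometries from B3LYP-D3(BJ)/def2-SVP; on them electronic energies in the gas phase, barriers from the separated molecules. -4.5 kcal/mol: by so much this step's barrier moves from B3LYP/def2-SVP, 66.3 kcal/mol, to B3LYP-D3(BJ)/def2-SVP, 61.8 kcal/mol. Eight of ten of the 102 steps of its class computed alike show a move between -6.0 kcal/mol and -3.7 kcal/mol, with a median of -4.5 kcal/mol: this step lies inside that span. Take the barrier at B3LYP/def2-SVP of a next step computed alike and add the median of its class; the barrier at B3LYP-D3(BJ)/def2-SVP should lie within 1.5 kcal/mol of that: it held in eight of ten or more of these steps. Two distances for this step: 4.5 kcal/mol between its barriers at B3LYP/def2-SVP and at B3LYP-D3(BJ)/def2-SVP as they stand, 0.0 kcal/mol once the median is added (61.8 kcal/mol): the latter is within the allowance. This step is one of the 102 steps counted.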